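`CC(O[CH:8]=[O:5])C(N)=O.[H][H]`

The bonds to make are C8-Ha and O5-Hb, the bond to break is Hb-Ha, and C8-O5 is the double bond at stake: `CC(O[CH:8]=[O:5])C(N)=O.[H][H]>>CC(O[CH2:8][OH:5])C(N)=O`.

A carbon-hydrogen bond forms, a hydrogen-oxygen bond forms, a hydrogen-hydrogen bond breaks and a carbon-oxygen double bond becomes a single bond: this step and the other members of its class, steps that start from two molecules, taken from a public data set and computed anew, share this pattern of bonds.

Of a structure only the changing bonds, and which of them have an atom in common, decide on membership; 9 non-hydrogen atoms is the largest member's size.

What are the two molecules? One is a formate ester. C8 is its formyl carbon, double-bonded to O5, single-bonded to the ester oxygen, and bearing one hydrogen. The ester oxygen is joined to a carbon that bears a methyl group, a hydrogen and a primary amide group. The other molecule is dihydrogen, the two atoms Hb and Ha joined by a single bond.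

Which atom takes up which hydrogen? C8 takes up Ha and O5 takes up Hb. Hb-Ha breaks in the same step, and C8-O5 drops to a single bond.

What do the reacting atoms make up at the saddle point? C8, O5, Hb and Ha form a ring of four atoms there.

What is new in the product, `CC(O[CH2:8][OH:5])C(N)=O`? C8 is now a methylene carbon between two oxygens, with Ha as its second hydrogen, and O5 is a hydroxyl oxygen carrying Hb.

B3LYP-D3(BJ)/def2-SVP for energies, geometries and harmonic frequencies alike, ideal gases at 298.15 K and 1 atm each; in this class two molecules meet at the saddle point, and barriers count from the separated molecules.

A Gibbs free energy of activation adds to the electronic barrier the changes in zero-point energy, thermal enthalpy and, times minus the temperature, entropy.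

This step's barrier is 67.2 kcal/mol in electronic energy and 76.0 kcal/mol in free energy: a correction of +8.8 kcal/mol.

At the saddle point the two partners travel and tumble as one body; the free motion that is lost shows in the entropy term, +8.8 kcal/mol by itself.

Over 44 counted steps of the class: a median correction of +8.9 kcal/mol, +8.0 kcal/mol to +10.2 kcal/mol for four in five; this step's correction lies inside that range.

The rule to carry over: electronic barrier plus 8.9 kcal/mol gives the barrier in free energy, within 1.3 kcal/mol for at least four in five counted steps.

Here: 76.1 kcal/mol by the sum, 76.0 kcal/mol by the calculation: 0.1 kcal/mol apart, inside the margin.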